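Student: When someone quotes the barrier for this cycloaddition, which number do they mean?

Tutor: Start with the drawing. In `Br[c:9]1[cH:8][cH:3]o[cH:2]1` the ring oxygen sits between C2 and C3, and the bromine stands on C9, next to C2. In `COC(=O)[CH:1]=[CH2:5]` the ester group stands on C1, and C5 is the methylene end. C3-C1 forms and C2-C5 forms, and the reacting atoms make a ring of six at the endo transition state, giving `COC(=O)[C@H:1]1[C@@H:3]2O[C@@H:2]([C:9](Br)=[CH:8]2)[CH2:5]1`.

From the structures alone, the forecaster reasoned that the ester group would make the alkene a willing partner for the furan. It thought that the bromine would change little either way. The forecaster argued that the furan would have to give up the stabilization of its ring, so the climb was expected to be appreciable. For the reaction energy it reasoned that two new single bonds should pay for two lost pi bonds, but that the same loss in the ring would take back part of that gain.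

Now a convention is needed: unless something else is named, an energy here is an electronic energy at ωB97M-V/def2-TZVP on geometries from B3LYP-D3(BJ)/def2-SVP in the gas phase, and a barrier is counted from the separated molecules. On that footing the saddle point shows a 16.4 kcal/mol barrier in electronic energy above the separated molecules at ωB97M-V/def2-TZVP//B3LYP-D3(BJ)/def2-SVP in the gas phase. The blind forecast of 21.0 kcal/mol for the barrier in electronic energy above the separated molecules at ωB97M-V/def2-TZVP//B3LYP-D3(BJ)/def2-SVP in the gas phase was 4.6 kcal/mol too high. For the product side the calculation finds a reaction energy of -17.2 kcal/mol in electronic energy between the separate, relaxed molecules of the two sides at ωB97M-V/def2-TZVP//B3LYP-D3(BJ)/def2-SVP in the gas phase. On the energy of reaction, the blind forecast of -17.0 kcal/mol for the reaction energy in electronic energy between the separate, relaxed molecules of the two sides at ωB97M-V/def2-TZVP//B3LYP-D3(BJ)/def2-SVP in the gas phase was 0.2 kcal/mol too high, which counts as a hit.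

That was one kind of energy. As the next step, going from electronic energy to electronic energy with zero-point energy at B3LYP-D3(BJ)/def2-SVP in the gas phase raises the barrier, counted from the separated molecules, by 1.4 kcal/mol. Then going from electronic energy to enthalpy at B3LYP-D3(BJ)/def2-SVP in the gas phase moves the barrier, counted from the separated molecules, by 0.7 kcal/mol, which counts as about the same. The free energy is another matter: going from electronic energy to free energy (harmonic, 1 atm) at B3LYP-D3(BJ)/def2-SVP in the gas phase raises the barrier, counted from the separated molecules, by 14.4 kcal/mol. With the low modes treated differently, going from electronic energy to free energy (low modes after Grimme, 1 atm) at B3LYP-D3(BJ)/def2-SVP in the gas phase raises the barrier, counted from the separated molecules, by 15.2 kcal/mol.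

The standard state says at which pressure or concentration each species is taken, and for dissolved species the custom is a fixed molar concentration. The same saddle point then carries a 28.9 kcal/mol barrier in free energy (harmonic, 1 M) above the separated molecules at ωB97M-V/def2-TZVP//B3LYP-D3(BJ)/def2-SVP in the gas phase.

Last, the starting point of the count. The two partners can form a complex, and from it the climb comes out as a 20.8 kcal/mol barrier in electronic energy above the complex of the two partners at ωB97M-V/def2-TZVP//B3LYP-D3(BJ)/def2-SVP in the gas phase. The free-energy counterpart from there is a 24.2 kcal/mol barrier in free energy (harmonic, 1 M) above the complex of the two partners at ωB97M-V/def2-TZVP//B3LYP-D3(BJ)/def2-SVP in the gas phase.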